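Question: what barrier does the step below have, and how long are its two forming bonds at the saddle point?

The reaction as drawn is `C1(/SCC(N1Cc1ccc(cc1)[N+](=O)[O-])=O)=N/N=C(\C)CC[CH:5]=[CH2:3].c1([C:4]#[N+:6][O-:1])ccc(cc1)F>>[O-][N+](c1ccc(cc1)CN1/C(=N/N=C(\C)CC[C@@H:5]2[CH2:3][C:4](=[N:6][O:1]2)c2ccc(cc2)F)SCC1=O)=O`. On the left stands the substrate, whose chain ends in the terminal alkene C3-C5, two methylene groups away from the carbon that bears the methyl group. Beside it stands the fluorophenyl nitrile oxide, with the atoms C4, N6 and O1 joined in a chain and the fluorinated ring attached to C4. On the right the two molecules have become one, and the product carries a new five-membered ring. C3-C4 forms, C5-O1 forms, C3-C5 becomes a single bond, and C4-N6 becomes a double bond. The nitrobenzyl group and the sulfur-containing ring of the substrate are drawn the same on both sides.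

In kind, the step is a cycloaddition of a nitrile oxide to a terminal alkene.

The forecaster was shown the structures, the bonds that change, the method and what was asked, and no number. The forecaster reasoned that the pendant portion of the substrate would have almost no electronic effect on the reacting carbons. It reasoned that an unhindered C3 and strong overlap with the dipole carbon should make C3-C4 the shorter of the two forming bonds at the transition state. It thought the alkyl substituent on C5 would help to keep C5-O1 long. The forecaster judged that bending the linear dipole and partly losing its conjugation with the fluorophenyl ring would make up much of the intrinsic cost. The forecaster assumed that dispersion and dipolar contacts would bind the two partners to each other. It argued that some of that binding would be lost in the compact geometry of the transition state, and it reasoned that this loss would raise the barrier.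

Now the energies.

Energies and coordinates come from the neural network potential OrbMol v2. The potential approximates ωB97M-V with def2-TZVPD. A small network taught on similar steps at the potential's target DFT level corrected both geometries and energies.

Counting starts at the partners' complex, in gas-phase electronic energy.

The step as a whole comes with a reaction energy of -43.2 kcal/mol, from the first minimum to the last. For the height asked about, the calculation shows a barrier that comes to 21.4 kcal/mol. The blind forecast of 15.0 kcal/mol for the barrier turned out 6.4 kcal/mol too low. One conformer and arrangement of the partners was followed, and a lower one may exist.

Next comes the saddle point itself. GFN2-xTB provided both the charges and the Wiberg bond orders. The substrate has given up electron density at the transition state, and the fluorophenyl nitrile oxide has taken up electron density at the saddle point. Of the bonds drawn in the reactants, the saddle point shows a C3-C5 bond order of 1.70 at the saddle, a C4-N6 bond order of 2.06 and an N6-O1 bond order of 1.37.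

The second part of the question concerns the two forming bonds, and the carbon-carbon bond comes up here. The product has C3-C4 measuring 1.51 Å at the path's product end. The saddle point has a C3-C4 bond order of 0.25 at the saddle point, with C3-C4 measuring 2.19 Å in the transition structure. The forecast of 2.22 Å for C3-C4 came out 0.03 Å too long.

The carbon-oxygen bond remains. The product has a C5-O1 distance of 1.45 Å at the path's end. The saddle point has a C5-O1 bond order of 0.17 at the saddle point, with C5-O1 of length 2.32 Å in the transition state. The forecast of 2.39 Å for C5-O1 came out 0.07 Å too long.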